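Which bonds change in the step `C[C:9](=[C:8](N)N)/[C:5](O)=[CH:2]\C>>C[C:9]1=[C:5](O)[CH:2](C)[C:8]1(N)N`, and how far is its barrier corrected?

The reacting atoms C2, C5, C9 and C8 form a ring of four atoms at the saddle point. In this step a carbon-carbon bond forms, a carbon-carbon single bond becomes a double bond and two carbon-carbon double bonds become single bonds; the steps of its class, steps that start from one molecule, taken from a public data set and computed anew, all share this pattern of bonds between the same elements. The class takes in which changing bonds share an atom and leaves out all else in a structure; in size the members go up to 10 non-hydrogen atoms.

The reactant is one open-chain molecule, a diene with four carbon atoms in a row, C2, C5, C9 and C8: the double bonds C2-C5 and C8-C9 are joined through the single bond C5-C9. At one end of the row, C2 carries a methyl group and a hydrogen atom. C5 carries a hydroxyl group, C9 carries a methyl group, and C8, at the other end, carries two amino groups. The step joins the two ends of the row: the new bond C8-C2 forms. C2-C5 drops to a single bond, C8-C9 drops to a single bond, and C5-C9 rises to a double bond. The product is a cyclobutene, a four-membered carbon ring with C5-C9 as its double bond. In that ring, C2 now bears the methyl group, a hydrogen atom and the new bond to C8, and C8 bears the two amino groups and the new bond to C2.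

One level throughout, B3LYP-D3(BJ)/def2-SVP, gas phase, geometries and harmonic frequencies included; in this class one molecule passes through the saddle point; each barrier is taken from the minimum at the reactant end of the path. At absolute zero the vibrations still hold energy, the zero-point energy; its change up to the saddle point corrects the electronic barrier. In electronic energy the barrier is 40.8 kcal/mol, with zero-point energy 38.9 kcal/mol: this step's correction comes to -1.9 kcal/mol. Among 344 steps of this class the correction runs from -1.8 kcal/mol to -0.8 kcal/mol in four cases of five, with -1.3 kcal/mol as its median; the step told here lies under that range. A margin of 0.5 kcal/mol around the electronic barrier less 1.3 kcal/mol took in at least four in five of these steps: keep it for a further step. 40.8 kcal/mol less 1.3 kcal/mol leaves 39.5 kcal/mol; computed: 38.9 kcal/mol; the gap, 0.6 kcal/mol, lies outside the margin.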